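We start with the bonds: in `CC(C)(C)[SiH2:5][CH2:7]/[CH:3]=[CH:1]/C>>CC(C)(C)[SiH2:5][C@@H:1](C)[CH:3]=[CH2:7]`, Si5-C7 has to break and Si5-C1 has to form. As drawn, from left to right, this step is a 1,3-silyl shift of an allylsilane. Let us read the two ends on the board. Si5 carries a tert-butyl group and two hydrogens, and in the reactant it sits on the methylene carbon C7, which is joined to C3. C3 and C1 share the double bond, and C1 carries a methyl group and one hydrogen. In the product Si5 stands on C1, which has silicon, methyl, hydrogen and C3 around it, and C7 is the terminal methylene of a new vinyl group. So the drawing also asks for a shift of the double bond: C3-C1 drops to a single bond and C7-C3 rises to a double bond.

Silicon has to travel from one end of the three-carbon chain to the other. How stretched are the two silicon-carbon bonds at the transition state, and how far has each come? Which way does charge move while silicon is in transit? How high is the climb, and where does the step end?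

We need the end points for scale. The reactant has Si5-C7 at 1.90 Å at the reactant end of the path, and the product has Si5-C1 at 1.91 Å at the product end of the path. The optimised structure between them has a single imaginary frequency of 370i cm-1 and Si5-C1 at 2.29 Å and Si5-C7 at 2.37 Å at the transition state.

Now the question of progress. The bond orders are of Wiberg's kind, in the IAO basis and the charges are IAO charges, at B3LYP-D3(BJ)/def2-SVP. Around silicon we read Si5-C1 with a bond order of 0.29 at the transition state and Si5-C7 with a bond order of 0.25. How far is that along each bond's road? Si5-C1 has covered 31% of the way to its product bond order, and Si5-C7 has covered 74% of the way to its product bond order. Which of the two has come further? At the transition state, Si5-C7 is further along than Si5-C1. And the chain beneath silicon? Here the structure has C7-C3 with a bond order of 1.29 at the transition state and C3-C1 with a bond order of 1.28. Where does all this put the structure between reactant and product? On average the two forming and breaking bonds stand at 52% of their change in bond order, and this is a central transition state. Is there an intermediate to reckon with on the way? The path runs in one stage.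

On to the charge. For the silicon we compare a charge of 0.77 e on Si5 at the reactant end of the path with a charge of 0.85 e on Si5 at the transition state. C7 has a charge of -0.51 e on C7 at the reactant end of the path and then a charge of -0.46 e on C7 at the transition state. C1 has a charge of -0.14 e on C1 at the reactant end of the path and then a charge of -0.27 e on C1 at the transition state.

That leaves the energy. For the energies, the level is ωB97M-V/def2-TZVP//B3LYP-D3(BJ)/def2-SVP in the gas phase and the energies are given in electronic energy, unless something else is named; a barrier is counted from the minimum at the reactant end of the path. How high is the climb? The calculation gives a barrier of 46.5 kcal/mol in electronic energy above the minimum at the reactant end of the path at ωB97M-V/def2-TZVP//B3LYP-D3(BJ)/def2-SVP in the gas phase. And where does the step end? It closes with a 3.0 kcal/mol reaction energy in electronic energy between the minima at the two ends of the path at ωB97M-V/def2-TZVP//B3LYP-D3(BJ)/def2-SVP in the gas phase.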